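`FC(F)(F)/[CH:8]=[CH:6]/[CH:4]=[CH2:3].O=C1OC(=O)[CH:2]=[CH:5]1`

The question: which bonds change between the labelled atoms of this step, and how does its barrier stand among the steps of its class?

The trifluoromethyl group sits on C8, one end of the diene `FC(F)(F)/[CH:8]=[CH:6]/[CH:4]=[CH2:3]`. The other end, C3, is a methylene end, and the inner carbons C6 and C4 each bear one hydrogen. The partner `O=C1OC(=O)[CH:2]=[CH:5]1` is maleic anhydride: C2 and C5 are joined by a double bond, each bears one hydrogen, and each is bonded to a carbonyl carbon of a five-membered ring closed by the ring oxygen. The drawn product is `O=C1OC(=O)[C@@H:2]2[C@H:8](C(F)(F)F)[CH:6]=[CH:4][CH2:3][C@H:5]12`. The step drawn here, read from left to right, is a Diels-Alder reaction.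

Two bonds form: C3-C5 joins the methylene end of the diene to one alkene carbon of the anhydride, and C8-C2 joins the carbon bearing the trifluoromethyl group to the other. Within the diene, C4-C6 rises to a double bond, while C3-C4 and C6-C8 each drop to a single bond. In the anhydride, C5-C2 drops to a single bond. Nothing leaves either molecule. At the saddle point, the reacting atoms C2, C3, C4, C5, C6 and C8 form a ring of six atoms, and the shape of the transition state is endo.

New in the product is a six-membered carbon ring fused to the anhydride ring at C5-C2, with the trifluoromethyl group on C8 next to the new double bond. C2, C5 and C8 are now stereocentres, each drawn with a defined configuration.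

On geometries from B3LYP-D3(BJ)/def2-SVP throughout: electronic energies in the gas phase, with barriers from the separated molecules. Between B3LYP-D3(BJ)/def2-SVP and B3LYP-D3(BJ)/def2-TZVP this step's barrier moves by +6.0 kcal/mol: from 7.5 kcal/mol to 13.5 kcal/mol. That move has a median of +4.1 kcal/mol in its class (3,831 steps computed alike) and runs from +3.3 kcal/mol to +5.1 kcal/mol in eight of ten: this step lies over the upper end of that span. The barrier at B3LYP-D3(BJ)/def2-SVP with the class's median added came within 1.0 kcal/mol of the barrier at B3LYP-D3(BJ)/def2-TZVP in eight of ten or more of these steps: allow for as much on a next step of the class. This step's own sum, 11.6 kcal/mol, misses its barrier at B3LYP-D3(BJ)/def2-TZVP by 1.9 kcal/mol: more than the allowance.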